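A: On seeing the structures, the forecaster thought of a shift of a group between neighbouring carbons. The reactant is `C=[C:4](O)[C:1](C)(C)[C-:5]=[NH2+:9]`, and the product is `C=[C:4](O)[C:5]([NH2:9])=[C:1](C)C`.

B: What can be read off the drawing alone?

A: C4 carries the hydroxyl group and a terminal methylene. It is bonded to C1, the carbon with the two methyl groups. C1 is bonded to C5, which is drawn with a negative formal charge next to a positively charged N9. In the product the charges are gone and N9 is an amino nitrogen.

B: Which bonds change?

A: C5-C4 forms and C4-C1 breaks. In the drawing C5-C1 rises to a double bond. C5-N9 drops to a single bond.

B: How did the forecaster picture the saddle point?

A: The forecaster pictured a bridged arrangement of three atoms, in which C4 would be shared between C1 and C5. It reasoned that the lone pair on C5 would attack C4 while the old link of C4 loosened. The forecaster argued that the trigonal migrating carbon should accept such bonding readily. It thought the two methyl groups would stabilise whatever character is left on C1.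

B: And the energetics, in its view?

A: The forecaster judged that the driving force should be strong, since a charged species would collapse into a neutral conjugated one. The forecaster inferred that the transition state would therefore be early. It expected the breaking bond to be only a little stretched, and it expected the forming bond to be still long. The forecaster concluded that the barrier should be moderate.

B: Then the geometry. Where is the forming bond at the saddle point?

A: The optimised structure has C5-C4 at 1.70 Å at the transition state. The forecast of 2.20 Å for C5-C4 was 0.50 Å too long.

B: What about the bond that breaks?

A: It starts with C4-C1 at 1.52 Å at the reactant end of the path, and the saddle point shows C4-C1 at 1.76 Å at the transition state. For this distance, the forecast of 1.90 Å for C4-C1 was 0.14 Å too long, which counts as a hit.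

B: Is it a true saddle point for this motion?

A: It has a single imaginary frequency of 544i cm-1. Within that mode, C5-C4 makes up 62% of the stretching of the two forming and breaking bonds in the imaginary mode.

B: How far have the bonds come?

A: A word on the measure: the bond orders are of Wiberg's kind, in the IAO basis and the charges are IAO charges, at B3LYP-D3(BJ)/def2-SVP. By that measure C5-C4 stands at 61% of its change in bond order at the transition state, and C4-C1 stands at 42% of its change in bond order.

B: And the two bonds that only change their order?

A: The analysis finds a bond order of 1.24 for C5-C1 and a bond order of 1.31 for C5-N9.

B: What is the average for the forming and breaking pair?

A: The two forming and breaking bonds have made 52% of their change in bond order on average. On the place of the saddle point along the path, the blind forecast that the transition state would be early does not hold: the transition state is central.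

B: Does the charge on C5 shift on the way?

A: The analysis has C5 with a charge of -0.16 e at the reactant end of the path and C5 with a charge of -0.11 e at the transition state.

B: Now the energies. On what footing are they given?

A: The convention is this: unless something else is named, an energy here is an electronic energy at M06-2X/def2-TZVP on geometries from B3LYP-D3(BJ)/def2-SVP in the gas phase, and a barrier is counted from the minimum at the reactant end of the path.

B: What does the whole step release?

A: The calculation gives a reaction energy of -34.0 kcal/mol in electronic energy between the minima at the two ends of the path at M06-2X/def2-TZVP//B3LYP-D3(BJ)/def2-SVP in the gas phase.

B: How high is the climb?

A: The shift of C4 meets a barrier in electronic energy above the minimum at the reactant end of the path at M06-2X/def2-TZVP//B3LYP-D3(BJ)/def2-SVP in the gas phase that comes to 36.4 kcal/mol. The blind forecast of 18.0 kcal/mol for the barrier in electronic energy above the minimum at the reactant end of the path at M06-2X/def2-TZVP//B3LYP-D3(BJ)/def2-SVP in the gas phase was 18.4 kcal/mol too low.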